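The propanoyl member: `CCC(=O)[C:9]1=[CH:6][O:3][C:5]1(C)C>>CCC(=O)[C:9]([CH:6]=[O:3])=[C:5](C)C`. The 1,3-dioxolan-2-yl member: `C[C:5]1(C)[O:3][CH:6]=[C:9]1C1OCCO1>>C[C:5](C)=[C:9](C1OCCO1)[CH:6]=[O:3]`. Each of the two reactions drawn here, read from left to right, is a four-electron ring opening of a 2H-oxete.

One change separates the two structures: the group on C9 is propanoyl in the propanoyl member and a 1,3-dioxolan-2-yl ring in the 1,3-dioxolan-2-yl member. Everything else in the reactants is common to both. Each reactant holds a four-membered ring of one oxygen and three carbons, with a double bond inside it and two methyl groups on one ring carbon. Going round by labels: O3 is bonded to C5 and C6, C6 carries one hydrogen and a double bond to C9, and C9 is also bonded to C5, the carbon with the methyl groups. O3-C5 breaks, and that opens the ring. No atom pair gets a new bond. O3-C6 rises to a double bond. C9-C5 rises to a double bond. C6-C9 drops to a single bond. The varied group sits directly on C9, an atom in two of those bonds. It is attached through its carbonyl carbon in the propanoyl member and through the ring carbon between the two oxygens in the 1,3-dioxolan-2-yl member. Each product is an aldehyde at C6 with an alkene between C9 and C5. The propanoyl member's product keeps its ketone, and the 1,3-dioxolan-2-yl member's product keeps its dioxolane ring.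

No lower barrier is named where the two lie within 1.0 kcal/mol; each structure is the one optimised at B3LYP-D3(BJ)/def2-SVP, whatever the level of its energy; all barriers here are electronic energies in the gas phase; a barrier means, for both members, the height above the reactant at its lowest located minimum. At B3LYP-D3(BJ)/def2-SVP the barrier is 19.7 kcal/mol for the propanoyl member and 23.1 kcal/mol for the 1,3-dioxolan-2-yl member; the gap is 3.4 kcal/mol, and the lower barrier is the propanoyl member's. For the propanoyl member the barrier at B3LYP-D3(BJ)/def2-TZVP is 18.2 kcal/mol, for the 1,3-dioxolan-2-yl member it is 21.2 kcal/mol: the propanoyl member has the lower one, by 3.0 kcal/mol. From B3LYP-D3(BJ)/def2-SVP to B3LYP-D3(BJ)/def2-TZVP the propanoyl member's barrier moves by -1.5 kcal/mol and the 1,3-dioxolan-2-yl member's by -1.9 kcal/mol: the gap (the 1,3-dioxolan-2-yl member's barrier less the propanoyl member's) goes from +3.4 kcal/mol to +3.0 kcal/mol and so moves by 0.4 kcal/mol. Across 368 counted pairs of 264 reactions in this class, a single barrier moves by a median of 1.8 kcal/mol, the gap of a pair by a median of 0.3 kcal/mol, signs left aside; eight of ten gaps keep within 0.6 kcal/mol; of the 296 pairs whose gap is called at B3LYP-D3(BJ)/def2-SVP, the order is kept at B3LYP-D3(BJ)/def2-TZVP by 291, turned round by none and too close to call for 5; the count holds this pair too. Where a further pair of the class comes in, the gap at B3LYP-D3(BJ)/def2-TZVP is estimated as the gap at B3LYP-D3(BJ)/def2-SVP, plus or minus 0.6 kcal/mol in eight cases of ten; against a gap's 0.3 kcal/mol, a barrier's own median move is 1.8 kcal/mol: twice as much or more; none of these numbers says how accurate either level is. For this pair the gap's move is 0.4 kcal/mol: within the 0.6 kcal/mol of eight in ten; the order of the two holds, with the propanoyl member the lower at B3LYP-D3(BJ)/def2-SVP as at B3LYP-D3(BJ)/def2-TZVP.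

How often such an estimate holds was counted on some computed cases of the class; for further cases it may hold less often.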